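What can be read off the drawing before anything is computed? In `C/[CH:3]=[CH:5]\[CH:6]=[O:9]`, C3 bears a methyl group and C6 bears the aldehyde oxygen O9. In `C1C[CH:8]=[CH:4]O1`, C4 is bonded to the ring oxygen, and C8 is bonded to a ring methylene.

Which bonds have to change? The drawn reaction answers that: `C/[CH:3]=[CH:5]\[CH:6]=[O:9].C1C[CH:8]=[CH:4]O1>>C[C@H:3]1[CH:5]=[CH:6][O:9][C@@H:4]2OCC[C@H:8]12`. C3-C8 forms and O9-C4 forms. C5-C6 rises to a double bond, while C3-C5, C6-O9 and C8-C4 each drop to a single bond.

The step drawn here, read from left to right, is a hetero-Diels-Alder reaction of a heterodiene with an alkene.

The drawing leaves the energies open. From the structures alone the forecaster reasoned that the methyl group on C3 would raise the barrier slightly. The forecaster thought the dienophile only moderately activated and the heterodiene poorly delocalized, and it expected a barrier above those of carbon-only cycloadditions. The forecaster reasoned that two pi bonds would become two sigma bonds, one of them a carbon-oxygen bond at an acetal-like centre. It thought the fused bicyclic product and the lost conjugation would cost something. The forecaster expected a clearly exothermic step, but it expected less release than from a carbocyclic Diels-Alder reaction.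

How high is the climb? One convention has to be fixed beforehand: unless something else is named, barriers are counted from the separated molecules and given in electronic energy, in the gas phase, at ωB97M-V/def2-TZVP//B3LYP-D3(BJ)/def2-SVP. The calculation gives a barrier of 20.1 kcal/mol in electronic energy above the separated molecules at ωB97M-V/def2-TZVP//B3LYP-D3(BJ)/def2-SVP in the gas phase. The blind forecast of 24.0 kcal/mol for the barrier in electronic energy above the separated molecules at ωB97M-V/def2-TZVP//B3LYP-D3(BJ)/def2-SVP in the gas phase turned out 3.9 kcal/mol too high.

What does a bare electronic energy leave out? Zero-point energy is the vibrational energy that a molecule keeps even in its lowest state. With that term included, the saddle point shows a barrier of 22.0 kcal/mol in electronic energy with zero-point energy above the separated molecules at ωB97M-V/def2-TZVP//B3LYP-D3(BJ)/def2-SVP in the gas phase. Enthalpy is the next question, and here the answer is a barrier of 21.0 kcal/mol in enthalpy above the separated molecules at ωB97M-V/def2-TZVP//B3LYP-D3(BJ)/def2-SVP in the gas phase. What of free energy? The harmonic treatment yields a barrier of 35.6 kcal/mol in free energy (harmonic, 1 atm) above the separated molecules at ωB97M-V/def2-TZVP//B3LYP-D3(BJ)/def2-SVP in the gas phase. Do the low modes matter? Treated after Grimme, they yield a barrier of 35.7 kcal/mol in free energy (low modes after Grimme, 1 atm) above the separated molecules at ωB97M-V/def2-TZVP//B3LYP-D3(BJ)/def2-SVP in the gas phase. And the standard state? Changing it gives a barrier of 33.7 kcal/mol in free energy (harmonic, 1 M) above the separated molecules at ωB97M-V/def2-TZVP//B3LYP-D3(BJ)/def2-SVP in the gas phase. The low modes after Grimme, in that same state, give a barrier of 33.8 kcal/mol in free energy (low modes after Grimme, 1 M) above the separated molecules at ωB97M-V/def2-TZVP//B3LYP-D3(BJ)/def2-SVP in the gas phase.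

Where else can the count begin? A second zero brings a barrier of 24.9 kcal/mol in electronic energy above the complex of the two partners at ωB97M-V/def2-TZVP//B3LYP-D3(BJ)/def2-SVP in the gas phase. In free energy the same zero brings a barrier of 29.5 kcal/mol in free energy (harmonic, 1 M) above the complex of the two partners at ωB97M-V/def2-TZVP//B3LYP-D3(BJ)/def2-SVP in the gas phase. How far apart do the two zeros lie? Counted from the complex of the two partners the barrier in electronic energy at B3LYP-D3(BJ)/def2-SVP in the gas phase is 6.4 kcal/mol higher than counted from the separated molecules. The depth of the complex is no sharp number here: in a double-zeta basis close partners borrow each other's basis functions, and that lowers both the complex and the transition state by a few kcal/mol against the separated molecules.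

Where does the step lead? The path's ends show a reaction energy of -27.5 kcal/mol in electronic energy between the minima at the two ends of the path at B3LYP-D3(BJ)/def2-SVP in the gas phase. The same ends also show a reaction energy of -30.8 kcal/mol in electronic energy between the minima at the two ends of the path at ωB97M-V/def2-TZVP//B3LYP-D3(BJ)/def2-SVP in the gas phase. The full count closes on a reaction energy of -35.6 kcal/mol in electronic energy between the separate, relaxed molecules of the two sides at ωB97M-V/def2-TZVP//B3LYP-D3(BJ)/def2-SVP in the gas phase. The blind forecast of -21.0 kcal/mol for the reaction energy in electronic energy between the separate, relaxed molecules of the two sides at ωB97M-V/def2-TZVP//B3LYP-D3(BJ)/def2-SVP in the gas phase turned out 14.6 kcal/mol too high.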